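Which bonds are new, and which are gone, in the step `CC(=O)[C:5]#[N+:6][O-:1].C1C[C:8](=[O:7])C1>>CC(=O)[C:5]1=[N:6][O:1][C:8]2(CCC2)[O:7]1`? An acetyl group sits on C5 of `CC(=O)[C:5]#[N+:6][O-:1]`, and C5 is joined by a triple bond to N6, which carries a formal positive charge and is bonded to O1, which carries a formal negative charge. The second molecule, `[O:7]=[C:8]1CCC1`, is cyclobutanone: C8 stands in a four-membered ring between two methylene groups and is double-bonded to O7. As drawn, from left to right, this step is a 1,3-dipolar cycloaddition of a nitrile oxide to a carbonyl group. The product is `CC(=O)[C:5]1=[N:6][O:1][C:8]2(CCC2)[O:7]1`. Two bonds form, C5-O7 and O1-C8. The new bond C5-O7 joins the nitrile oxide carbon to the carbonyl oxygen, and the new bond O1-C8 joins the oxygen of the nitrile oxide to the carbonyl carbon. O7-C8 drops to a single bond. C5-N6, triple on the left, is drawn as a double bond on the right, and the formal charges on N6 and O1 are gone. A new five-membered ring closes, running C5, N6, O1, C8, O7. On the product side C8 bears O1, O7 and its two methylene groups, and it belongs to both the five-membered ring and the four-membered ring, as a spiro centre. C5 bears the acetyl group, N6 and O7. One set of geometries, optimised at B3LYP-D3(BJ)/def2-SVP, serves both levels; electronic energies in the gas phase are used throughout; by reaction energy is meant the difference between the separate, relaxed molecules of the two sides. The reaction energy of this step is -31.6 kcal/mol at B3LYP-D3(BJ)/def2-SVP, -39.4 kcal/mol at ωB97M-V/def2-TZVP: a shift of -7.8 kcal/mol. In this class, with 73 steps counted, shifts run from -9.0 kcal/mol to -6.8 kcal/mol in eight cases of ten, with a median of -7.9 kcal/mol; this step is among those counted and lies inside that span. On a further step of the class, its reaction energy at B3LYP-D3(BJ)/def2-SVP less 7.9 kcal/mol stands for the one at ωB97M-V/def2-TZVP, allowing 1.1 kcal/mol, that span's farthest reach from its median; the margin is on the shift between the two levels alone, not on how accurate either level is. Applied to this step, the rule turns -31.6 kcal/mol into -39.5 kcal/mol (less 7.9 kcal/mol), where ωB97M-V/def2-TZVP gives -39.4 kcal/mol, 0.1 kcal/mol away, inside the margin.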